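`C/[N+:2]([CH2-:4])=[CH:1]/C#N.N#CC[CH:5]=[CH2:3]`

Before any number, what can be read off the drawing? One reactant, `[CH2-:4]/[N+:2](C)=[CH:1]\C#N`, carries a cyano group on C1, a methyl group on N2 and only hydrogens on C4. The other reactant is a terminal alkene with two hydrogens on C3 and one group on C5. That group is the one change: cyanomethyl in `[CH2:3]=[CH:5]CC#N`, cyclopropyl in `[CH2:3]=[CH:5]C1CC1`. C1-C5 forms, and C4-C3 forms. The varied group stands directly on C5, an atom that gains a bond.

What should such a group do to the barrier? The forecaster reasoned that a saturated carbon would keep the cyano group out of conjugation with the alkene. The forecaster expected no particular stabilization at C5 from that arm. The forecaster thought the cyclopropyl group would act as a small conjugating donor. Its bent ring bonds should overlap with the alkene and with the partly formed centre at C5. The forecaster expected this to stabilize the transition state, though part of the benefit would already be present in the free alkene. The forecaster concluded that the cyclopropyl member would have the lower barrier by a definite gap.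

Unless something else is named, an energy here is an electronic energy at ωB97M-V/def2-TZVP on geometries from B3LYP-D3(BJ)/def2-SVP in the gas phase, and a barrier is counted from the separated molecules. As to the order of the two members, the blind forecast that the cyclopropyl member would have the lower barrier does not hold: the barrier in electronic energy above the separated molecules at ωB97M-V/def2-TZVP//B3LYP-D3(BJ)/def2-SVP in the gas phase for the cyanomethyl member, 1.4 kcal/mol, is lower than that for the cyclopropyl member, 3.7 kcal/mol. The blind forecast of 2.0 kcal/mol for the gap by which the cyclopropyl member would lie below the other, both barriers taken in electronic energy above the separated molecules at ωB97M-V/def2-TZVP//B3LYP-D3(BJ)/def2-SVP in the gas phase, came out 4.3 kcal/mol too large. In the calculation, the barrier in electronic energy above the separated molecules at ωB97M-V/def2-TZVP//B3LYP-D3(BJ)/def2-SVP in the gas phase of the cyanomethyl member lies 2.3 kcal/mol below that of the cyclopropyl member.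

What must be known next is the geometry of each endo transition state. The varied group stands on C5. The bond to ask about is C1-C5, and then C4-C3. In the optimised structure of the cyanomethyl member, C1-C5 at the transition state of the cyanomethyl member, 2.52 Å, is longer than C4-C3, 2.25 Å. For the cyclopropyl member, C1-C5 at the transition state of the cyclopropyl member, 2.54 Å, is longer than C4-C3, 2.26 Å.

Do the charges on the reacting carbons separate the pair? The bond orders are of Wiberg's kind, in the IAO basis and the charges are IAO charges, at B3LYP-D3(BJ)/def2-SVP. Across both members, the two members are about the same in the C1-C5 distance, the C4-C3 distance, the charge on C1, the charge on C4, the charge on C5 and the charge on C3, all at the transition state. How far along the path does each saddle point stand? The transition state is early in both members.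

Where do the two reactions end? In the calculation, the reaction energy in electronic energy between the separate, relaxed molecules of the two sides at ωB97M-V/def2-TZVP//B3LYP-D3(BJ)/def2-SVP in the gas phase for the cyclopropyl member, -64.1 kcal/mol, and that for the cyanomethyl member, -64.9 kcal/mol, are about the same.

How far does the gap depend on the method? The same two structures carry a second pair of barriers. The barrier in electronic energy above the separated molecules at B3LYP-D3(BJ)/def2-SVP in the gas phase for the cyclopropyl member, 0.4 kcal/mol, is higher than that for the cyanomethyl member, -2.5 kcal/mol.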